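`C1CN(c2ccccn2)CCN1[CH2:2][C@H:3]1[CH2:4][CH2:1][C@@H:5]([c:7]2c3c([nH]c2)cccc3)[CH2:8][CH2:6]1`

I begin with the ring that moves: C3-C4-C1-C5-C8-C6. I want the whole molecule in front of me. `C1CN(c2ccccn2)CCN1[CH2:2][C@H:3]1[CH2:4][CH2:1][C@@H:5]([c:7]2c3c([nH]c2)cccc3)[CH2:8][CH2:6]1` I walk the labels once. The ring is six-membered and all carbon. C3 and C5 sit across it from each other, with C4 and C1 along one side and C6 and C8 along the other. C3 carries C2, a methylene that leads to a piperazine nitrogen. The far nitrogen of that piperazine carries a pyridine. C5 carries C7, a carbon in the five-membered ring of an indole. No bond forms or breaks: this is a cyclohexane ring passing out of its chair. I now know what to follow: the ring atoms, with both arms carried along. Both energies and geometries were taken from a neural network potential, OrbMol v2. I fix the stage next. In the chair, C2 on C3 is equatorial and C7 on C5 is axial. The path starts from this chair, which need not be the lower one. A chair lies at the start and a boat-like form at the end.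

The forecaster read the groups as a cis pair across the ring, one equatorial and one axial, and took the start to be strained already. It placed that cost on the indolyl group, whose flat ring pressed against axial hydrogens, while the arm through C2 sat comfortably and the distant piperazine and pyridine groups simply rode along. It then took bare cyclohexane as the yardstick for both the top of the path and the twist-boat end. A cis pair across the ring suited a twist-boat, with both groups in roughly pseudo-equatorial sites, so it put the end point below the parent value as the axial crowding went away. The barrier, it reasoned, gained less, because the transition state released only part of that strain and still carried eclipsing around the flattened segment. If the flattening fell on the side that swung the indolyl group outward, the barrier had to sit a little under the parent value, perhaps with a slight indole rotation easing contacts.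

Now I open the calculation. How tall is the climb? The zero is the starting minimum, in gas-phase electronic energy. The path gives a barrier of 8.9 kcal/mol. One starting conformer underlies the barrier. I set the forecast beside that. For the barrier the guess was 9.5 kcal/mol, 0.6 kcal/mol too high. Now the end of the path. Where does it land? Counted from the start, the final form is 3.2 kcal/mol higher. On the end minus the start the forecaster named 4.0 kcal/mol, which is 0.8 kcal/mol too high. From that same top, I read a barrier of 5.7 kcal/mol for the way back. And the ring itself, how far does it pucker along the way? The ring's puckering amplitude goes from 0.57 Å in the chair to 0.59 Å at the top and to 0.78 Å in the boat-like form. I note where the energies come from. The potential approximates ωB97M-V with def2-TZVPD. I also mark the edge of what I have here. Other ways out of this chair, and the other chair, were not computed.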